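`Oc1ccc([C@H:7]2[CH:8]=[CH:9][CH2:5]2)cc1`

The bonds to track are C7-C5, C7-C8, C8-C9 and C9-C5, all of them in this drawing: `Oc1ccc([C@H:7]2[CH:8]=[CH:9][CH2:5]2)cc1>>Oc1ccc(/[CH:7]=[CH:8]/[CH:9]=[CH2:5])cc1`.

The step drawn here, read from left to right, is an electrocyclic ring opening of a cyclobutene.

Notes on the left side, `Oc1ccc([C@H:7]2[CH:8]=[CH:9][CH2:5]2)cc1`. It is a four-membered carbocycle with one aryl substituent, and that aryl group is a phenol ring, its hydroxyl group para to the point of attachment. Going round the ring by label: C7 bears the aryl group and one hydrogen, and is bonded to C8 and to C5. C8 and C9 are the two alkene carbons, each with one hydrogen, joined by the ring's double bond. C5 is the methylene carbon, bonded to C9 and to C7. C7 is the one stereocentre of the molecule as drawn.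

Now the right side, `[CH2:5]=[CH:9]/[CH:8]=[CH:7]/c1ccc(O)cc1`. This is an open chain of four carbons, running C7, C8, C9, C5, with the same aryl group at the C7 end and a methylene end at C5. It is a conjugated diene, and an isomer of the reactant. The stereocentre is gone: C7 is now an alkene carbon with one hydrogen, and the drawing places the aryl group and C9 trans across C7-C8.

What has to happen, read straight off the two drawings. C7-C5 breaks, and that is the one connection lost. No new pair of atoms gets joined. C7-C8 rises to a double bond. C9-C5 rises to a double bond. C8-C9 drops to a single bond. The four carbons stay linked through C7-C8, C8-C9 and C9-C5, so the ring opens into the chain.

What the step carries at its reacting atoms: the aryl group on C7 is the one substituent on the four carbons, and everything else on them is hydrogen. The aryl carbon attached to C7 is the one neighbouring atom outside the four. The oxygen stands para on the aryl ring, on none of the reacting atoms.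

So the question for the path: how far has C7-C5 come at the saddle point, and where does this step stand among others of its class?

How far a bond has come means the share that it has made of its change in Wiberg bond order between the path's two ends; energies are electronic, at B3LYP-D3(BJ)/def2-SVP, in the gas phase, counted from the minimum at the reactant end of the path. This step's barrier is 26.5 kcal/mol and its reaction energy -14.2 kcal/mol. The saddle point in numbers: C7-C5 2.15 Å (bond order 0.57). The 210 steps of its class, computed alike, have a median of 45% for how far the breaking bond has come at the saddle point, and eight of ten lie between 41% and 49%; here it is 45%: this step lies inside that span. Up to a reaction energy of -9.5 kcal/mol, their median, these steps make up the more downhill half, with saddle points at a median of 46%; the other half at 43%: 3 points apart, the more downhill half the further along, but step by step no tie bears it out (a correlation of +0.08 between reaction energy and progress): in this class the two halves do not part clearly; this step is of the more downhill half. Beside two other classes computed alike, from the most downhill on, each with its median reaction energy and the median of how far the bonds have come at its saddle points: 166 steps of the kind a 1,3-dipolar cycloaddition of a nitrile ylide to an alkene: -61.9 kcal/mol, 23%; 251 steps of the kind a [2+2] cycloaddition of two ketenes to a 4-alkylidene beta-lactone (the diketene type): -30.8 kcal/mol, 33%; this step's own class, 210 steps: -9.5 kcal/mol, 45%. Within 4 points of the median of this step's class: there lie eight of ten or more of its steps, and so much a next step of the class has to allow for. At the more reliable ωB97M-V/def2-TZVP the median reaction energy for the 1,3-dipolar cycloaddition of a nitrile ylide to an alkene would be about -70 kcal/mol in place of -61.9 kcal/mol.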